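The tert-butyl member: `CC(C)(C)[C@@H:4]1[CH2:7][C:5](=O)[O:8]1>>CC(C)(C)[CH:4]=[CH2:7].O=[C:5]=[O:8]`. The 4-pyridyl member: `O=[C:5]1[CH2:7][C@H:4](c2ccncc2)[O:8]1>>O=[C:5]=[O:8].c1cc([CH:4]=[CH2:7])ccn1`. One class holds both reactions shown: taken from left to right as drawn, either one is a loss of carbon dioxide from a beta-lactone ([2+2] cycloreversion to an alkene).

Both reactions have one molecule on the left-hand side and two on the right-hand side. The left-hand molecule holds a four-membered ring of three carbons and one oxygen. Its ring atoms are C4, C7, C5 and O8: C7 is a methylene carbon, C5 is the carbonyl carbon with an exocyclic oxygen, and O8 is bonded to C5 and C4. On the right-hand side stand carbon dioxide, which holds C5 and O8, and an alkene, which holds C4 and C7. Two bonds break, C7-C5 and C4-O8, and the ring is gone. C7-C4 rises to a double bond, and O8-C5 rises to a double bond. The one group that is changed is the substituent on C4: a tert-butyl group in the tert-butyl member, bonded through its quaternary carbon, and a 4-pyridyl group in the 4-pyridyl member, bonded through the ring carbon opposite the ring nitrogen. On each side this group stands directly on an atom whose bonds change: on C4 as a member of the four-membered ring, then on C4 as an alkene carbon next to C7.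

The reaction energies compared are electronic ones, from the single level B3LYP-D3(BJ)/def2-SVP; two reaction energies within 1.0 kcal/mol of each other are too close to call; otherwise the more negative one is named as the lower; a reaction energy is, for both members, the difference between the separate, relaxed molecules of the two sides, left-hand side subtracted from right-hand side; in the solvent model no structure is relaxed again: reactants and products stand as optimised in the gas phase. For the reaction energy in the gas phase the calculation returns -6.1 kcal/mol for the tert-butyl member and -11.8 kcal/mol for the 4-pyridyl member; the two differ by 5.7 kcal/mol, with the 4-pyridyl member the lower. In a conductor-like polarizable continuum model of toluene, -4.4 kcal/mol is computed as the reaction energy of the tert-butyl member, -10.4 kcal/mol as that of the 4-pyridyl member, so that the 4-pyridyl member lies 6.0 kcal/mol lower. On paper, the 4-pyridyl member's reaction forwards and the tert-butyl member's backwards add up to an exchange, whose energy is the 4-pyridyl member's reaction energy less the tert-butyl member's. On going from the gas phase to the conductor-like model of toluene the reaction energy of the tert-butyl member shifts by +1.7 kcal/mol, the one of the 4-pyridyl member by +1.4 kcal/mol; the difference reads -5.7 kcal/mol in the gas phase and -6.0 kcal/mol in the conductor-like model of toluene and so changes by 0.3 kcal/mol. In this class, where 196 pairs of 106 reactions are counted, this change of medium shifts a reaction energy by 1.4 kcal/mol and the difference within a pair by 0.3 kcal/mol, median sizes; in eight pairs out of ten the difference changes by at most 0.5 kcal/mol; 140 pairs can be ranked in the gas phase, and in the conductor-like model of toluene the ranking is unchanged in 133, reversed in none and lost, as too close, in 7; this pair was itself counted. Given a further pair from this class, take the difference in the conductor-like model of toluene to be its value in the gas phase: within 0.5 kcal/mol of that value eight times out of ten; the lower member stays the lower in 133 of 140 pairs that can be ranked; the 0.3 kcal/mol of a difference compares with 1.4 kcal/mol for a reaction energy on its own: at least double; what is measured is the change of medium, not the error of the continuum model. Carried over unchanged, this pair's difference would be off by 0.3 kcal/mol, within the 0.5 kcal/mol allowed; in the gas phase as in the conductor-like model of toluene, the lower reaction energy belongs to the 4-pyridyl member.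

How often such an estimate holds was counted on some computed cases of the class; for further cases it may hold less often.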